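Methoxy member: `FC(F)(F)c1ccc(-[c:5]2[n:1][n:3][cH:10][n:6][n:7]2)cc1.CO[C:4]#[CH:2]>>CO[C:4]1=[CH:2][C@@H:10]2[N:3]=[N:1][C@@:5]1(c1ccc(C(F)(F)F)cc1)[N:7]=[N:6]2`

Methyl member: `FC(F)(F)c1ccc(-[c:5]2[n:1][n:3][cH:10][n:6][n:7]2)cc1.C[C:4]#[CH:2]>>C[C:4]1=[CH:2][C@@H:10]2[N:3]=[N:1][C@@:5]1(c1ccc(C(F)(F)F)cc1)[N:7]=[N:6]2`

One class holds both reactions shown: taken from left to right as drawn, either one is a Diels-Alder reaction of an azine with an alkyne.

Same in both: the azine on the left-hand side, a six-membered ring of C5, N1, N3, C10, N6 and N7, with a para-trifluoromethylphenyl group on C5 and hydrogen on C10. Also the same: the second molecule is a terminal alkyne, C4 triple-bonded to C2, with hydrogen on C2. The right-hand side of each reaction is a single bicyclic molecule. C5 and C10 are its bridgeheads, linked by three two-atom bridges: N1-N3, N7-N6 and C4-C2.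

New on the right, for both members: C5-C4 and C10-C2, the two bonds that form. No pair of atoms bonded on the left ends up unbonded on the right; what is gone is bond multiplicity. C4-C2 is a double bond on the right. C5-N7, C5-N1, N6-C10 and N3-C10 are drawn as single bonds there, N7-N6 and N1-N3 as double bonds.

The one changed group sits on C4: a methoxy group, attached through its oxygen, in the methoxy member, and a methyl group in the methyl member. On the left it stands on the substituted alkyne carbon. On the right it stands on the same atom, now a ring carbon bonded to bridgehead C5 and double-bonded to C2. On either side, then, the group is directly on an atom whose bonds change.

What is compared throughout is the reaction energy at B3LYP-D3(BJ)/def2-SVP in the gas phase; either member's reaction energy is a difference between the separate, relaxed molecules of the two sides: right-hand side less left-hand side; the four numbers rest on the structures optimised at B3LYP-D3(BJ)/def2-SVP, on which the harmonic frequencies are computed at the same level; two reaction energies within 1.0 kcal/mol of each other are too close to call; otherwise the more negative one is named as the lower; free energy is meant at 298.15 K, with each molecule as an ideal gas at 1 atm; where two molecules become one, the free motion of two is traded for vibration in one, and the entropy so lost puts the reaction energy in free energy above the electronic one.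

In electronic energy the reaction energy of the methoxy member is -44.1 kcal/mol and that of the methyl member -35.9 kcal/mol: the methoxy member is lower in reaction energy by 8.2 kcal/mol.

The methoxy member's reaction energy in free energy amounts to -27.3 kcal/mol, the methyl member's to -19.8 kcal/mol; the methoxy member's reaction energy is the lower of the two, by 7.5 kcal/mol.

On paper, the methyl member's reaction forwards and the methoxy member's backwards add up to an exchange, whose energy is the methyl member's reaction energy less the methoxy member's.

On going from electronic energy to free energy the reaction energy of the methoxy member shifts by +16.8 kcal/mol, the one of the methyl member by +16.1 kcal/mol; the difference between the two changes by 0.7 kcal/mol, from +8.2 kcal/mol to +7.5 kcal/mol.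

Within the class (100 counted pairs from 84 reactions), by size, reaction energies shift by 16.9 kcal/mol in the median and differences change by 1.0 kcal/mol; eight in ten differences change by no more than 1.6 kcal/mol; 82 pairs can be ranked in electronic energy, and in free energy the ranking is unchanged in 77, reversed in none and lost, as too close, in 5; this pair was itself counted for the class.

If a further pair from the class is to be judged, the difference in electronic energy serves as the estimate in free energy, to within 1.6 kcal/mol eight times out of ten; the lower member stays the lower in 77 of 82 pairs that can be ranked; a difference changes by 1.0 kcal/mol in the median, a reaction energy on its own shifts by 16.9 kcal/mol: at least twice as much; the accuracy of the harmonic treatment is not what these counts test.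

This pair: a change of 0.7 kcal/mol in the difference, within the 1.6 kcal/mol that covers eight pairs in ten; in electronic energy as in free energy, the lower reaction energy belongs to the methoxy member.

How often such an estimate holds was counted on some computed cases of the class; for further cases it may hold less often.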